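`C[C@@:4]1(C(F)F)[CH:1]=[CH:9][O:2]1>>C/[C:4](C(F)F)=[CH:1]/[CH:9]=[O:2]`

`C[C@:4]1(c2cc(F)cc(F)c2)[CH:1]=[CH:9][O:2]1>>C/[C:4](c1cc(F)cc(F)c1)=[CH:1]/[CH:9]=[O:2]`

The two reactions drawn here belong to one class: read from left to right, each is a four-electron ring opening of a 2H-oxete.

The two structures differ at one position: the difluoromethyl member carries a difluoromethyl group on C4, and the 3,5-difluorophenyl member carries a 3,5-difluorophenyl group there. The rest of the two drawings is common to both. Each reactant is a four-membered ring of three carbon atoms and one oxygen atom, with one carbon-carbon double bond inside the ring. C4 is the saturated ring carbon: it bears a methyl group and the varied group, and it is bonded to C1 and O2. C1 and C9 are the doubly bonded pair, and C9 carries O2. In both reactions one bond breaks, O2-C4, and the ring opens. C1-C4 rises to a double bond, O2-C9 rises to a double bond, and C9-C1 drops to a single bond. The varied group stands directly on C4, an atom of the breaking bond, and its own bonds are drawn alike on both sides. Each product is an open-chain unsaturated aldehyde: C9 is the aldehyde carbon, O2 is its oxygen, and C4, still bearing the methyl group and the varied group, is doubly bonded to C1.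

Which barrier is the lower is said only for gaps over 1.0 kcal/mol; the zero of both barriers is the reactant at its lowest located minimum; the numbers compared are electronic energies in the gas phase; one set of geometries, from B3LYP-D3(BJ)/def2-SVP, serves both levels.

For the difluoromethyl member the barrier at B3LYP-D3(BJ)/def2-SVP is 24.8 kcal/mol, for the 3,5-difluorophenyl member it is 22.3 kcal/mol; the gap is 2.5 kcal/mol, and the lower barrier is the 3,5-difluorophenyl member's.

The difluoromethyl member's barrier stands at 27.7 kcal/mol and the 3,5-difluorophenyl member's at 26.9 kcal/mol at ωB97M-V/def2-TZVP; with 0.8 kcal/mol between the two, the barriers are too close to call.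

From B3LYP-D3(BJ)/def2-SVP to ωB97M-V/def2-TZVP the difluoromethyl member's barrier moves by +2.9 kcal/mol and the 3,5-difluorophenyl member's by +4.6 kcal/mol; with its sign, as the 3,5-difluorophenyl member's barrier less the difluoromethyl member's, the gap reads -2.5 kcal/mol and then -0.8 kcal/mol: a move of 1.7 kcal/mol.

With 368 pairs of 264 reactions of this class counted, 3.5 kcal/mol is the median size of a barrier's move and 0.3 kcal/mol that of a gap's; eight of ten gaps move by 1.5 kcal/mol or less; among the 296 pairs with a called gap at B3LYP-D3(BJ)/def2-SVP the order is the same at ωB97M-V/def2-TZVP for 279, the other way round for none and too close to call for 17; this pair is one of those counted.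

Turning to a further pair of the class, the gap at B3LYP-D3(BJ)/def2-SVP carries over to ωB97M-V/def2-TZVP as it is, within 1.5 kcal/mol in eight cases of ten; the barriers themselves move at least twice as far: 3.5 kcal/mol in the median against 0.3 kcal/mol; the 1.5 kcal/mol comes from the spread of the gaps' moves and holds nothing of the error of either level.

The gap of this pair moves by 1.7 kcal/mol, which lies beyond the 1.5 kcal/mol of eight in ten; and the order that is called at B3LYP-D3(BJ)/def2-SVP cannot be called at ωB97M-V/def2-TZVP.

How often such an estimate holds was counted on some computed cases of the class; for further cases it may hold less often.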